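`c1csc([C:1]#[N+:8][O-:6])c1.CN(C)C(=O)[C:4]#[N:2]`

Two bonds have to be made in this step, C1-N2 and O6-C4, and the drawing marks none that breaks: `c1csc([C:1]#[N+:8][O-:6])c1.CN(C)C(=O)[C:4]#[N:2]>>CN(C)C(=O)[c:4]1[o:6][n:8][c:1](-c2cccs2)[n:2]1`. On the left, C1 carries the thiophene ring and stands in a triple bond to N8, which holds O6. C4 carries the dimethylamide group and stands in a triple bond to N2. On the right, C4, O6, N8, C1 and N2 lie in a five-membered ring, with the thiophene ring on C1 and the dimethylamide group on C4. The step drawn here, read from left to right, is a 1,3-dipolar cycloaddition of a nitrile oxide to a cyano group.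

The saddle point and the minima on both sides were optimised at B3LYP-D3(BJ)/def2-SVP, in the gas phase. Every other level named below is a single point on those geometries. How high is the barrier at the geometry's own level, and what reaction energy goes with it? Unless something else is named, an energy here is an electronic energy at B3LYP-D3(BJ)/def2-SVP in the gas phase and a barrier is counted from the separated molecules. The calculation puts the step at a barrier of 8.4 kcal/mol above the separated molecules, in electronic energy at B3LYP-D3(BJ)/def2-SVP in the gas phase. Its two sides are separated by a -53.5 kcal/mol reaction energy between the separate, relaxed molecules of the two sides, in electronic energy at B3LYP-D3(BJ)/def2-SVP in the gas phase.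

What does B3LYP/6-31G(d) make of these structures? On those geometries it yields a barrier of 12.8 kcal/mol above the separated molecules, in electronic energy at B3LYP/6-31G(d)//B3LYP-D3(BJ)/def2-SVP in the gas phase. For the two sides it has a -50.7 kcal/mol reaction energy between the separate, relaxed molecules of the two sides, in electronic energy at B3LYP/6-31G(d)//B3LYP-D3(BJ)/def2-SVP in the gas phase. Going from B3LYP-D3(BJ)/def2-SVP to B3LYP/6-31G(d)//B3LYP-D3(BJ)/def2-SVP, in electronic energy in the gas phase, raises the barrier, counted from the separated molecules, by 4.4 kcal/mol.

Next, what does PBE0-D3(BJ)/def2-TZVP say? Here the step stands at a barrier of 10.3 kcal/mol above the separated molecules, in electronic energy at PBE0-D3(BJ)/def2-TZVP//B3LYP-D3(BJ)/def2-SVP in the gas phase. The two sides come out with a -57.9 kcal/mol reaction energy between the separate, relaxed molecules of the two sides, in electronic energy at PBE0-D3(BJ)/def2-TZVP//B3LYP-D3(BJ)/def2-SVP in the gas phase. Going from B3LYP-D3(BJ)/def2-SVP to PBE0-D3(BJ)/def2-TZVP//B3LYP-D3(BJ)/def2-SVP, in electronic energy in the gas phase, raises the barrier, counted from the separated molecules, by 1.9 kcal/mol.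

And M06-2X/def2-TZVP? On the same geometries it returns a barrier of 15.0 kcal/mol above the separated molecules, in electronic energy at M06-2X/def2-TZVP//B3LYP-D3(BJ)/def2-SVP in the gas phase. Across the step it finds a -54.2 kcal/mol reaction energy between the separate, relaxed molecules of the two sides, in electronic energy at M06-2X/def2-TZVP//B3LYP-D3(BJ)/def2-SVP in the gas phase. Going from B3LYP-D3(BJ)/def2-SVP to M06-2X/def2-TZVP//B3LYP-D3(BJ)/def2-SVP, in electronic energy in the gas phase, raises the barrier, counted from the separated molecules, by 6.6 kcal/mol.

That leaves one functional with two basis sets, and the smaller question of what each returns. The calculation with ωB97X-D/6-311+G(d,p) arrives at a barrier of 13.5 kcal/mol above the separated molecules, in electronic energy at ωB97X-D/6-311+G(d,p)//B3LYP-D3(BJ)/def2-SVP in the gas phase. Its figure for the two sides is a -54.6 kcal/mol reaction energy between the separate, relaxed molecules of the two sides, in electronic energy at ωB97X-D/6-311+G(d,p)//B3LYP-D3(BJ)/def2-SVP in the gas phase. Going from B3LYP-D3(BJ)/def2-SVP to ωB97X-D/6-311+G(d,p)//B3LYP-D3(BJ)/def2-SVP, in electronic energy in the gas phase, raises the barrier, counted from the separated molecules, by 5.1 kcal/mol. On the same geometries, ωB97X-D/def2-TZVP yields a barrier of 14.9 kcal/mol above the separated molecules, in electronic energy at ωB97X-D/def2-TZVP//B3LYP-D3(BJ)/def2-SVP in the gas phase. For the two sides it has a -54.6 kcal/mol reaction energy between the separate, relaxed molecules of the two sides, in electronic energy at ωB97X-D/def2-TZVP//B3LYP-D3(BJ)/def2-SVP in the gas phase. Going from B3LYP-D3(BJ)/def2-SVP to ωB97X-D/def2-TZVP//B3LYP-D3(BJ)/def2-SVP, in electronic energy in the gas phase, raises the barrier, counted from the separated molecules, by 6.5 kcal/mol.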